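`Brc1ccc([C@H:8]([CH:5]=[CH2:2])[O:1][C:4]#[N:3])cc1`

Start at C8, the carbon that carries the oxygen. It is a stereogenic benzylic carbon with four different groups on it: one hydrogen, a benzene ring with a bromine para to C8, the oxygen O1, and a vinyl group joined through C5. The oxygen carries a cyano group: O1 is bonded to C4, and C4 is triple-bonded to the nitrogen N3. Next to C8 stands C5, a vinyl carbon with one hydrogen, double-bonded to the terminal methylene carbon C2. Of the reacting atoms, C8 alone is bonded to the ring.

The starting material is `C=C[C@H](OC#N)c1ccc(Br)cc1` and the product is `O=C=NC/C=C\c1ccc(Br)cc1`. With labels on the reacting atoms, the whole change is `Brc1ccc([C@H:8]([CH:5]=[CH2:2])[O:1][C:4]#[N:3])cc1>>Brc1ccc(/[CH:8]=[CH:5]\[CH2:2][N:3]=[C:4]=[O:1])cc1`.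

The nitrogen at the end of the cyano group bonds to the methylene end of the vinyl group: N3-C2 forms. At the other end of the chain, O1-C8 breaks. Along the carbon chain, C8-C5 rises to a double bond and C5-C2 drops to a single bond. Along the cyano chain, C4-O1 rises to a double bond, and N3-C4 goes from triple to double as drawn. At the transition state the reacting atoms form a ring of six atoms: O1, C4, N3, C2, C5 and C8.

The product is an isocyanate. C2 is now a methylene carbon between C5 and N3, N3 is double-bonded to C4, and C4 is double-bonded to O1. The ring stays on C8, and C8 keeps its one hydrogen, but it is now an alkene carbon and carries a stereocentre nowhere in the product. The new double bond is drawn in the (Z) form, with the ring and C2 on the same side. The bromine stays where it was, para to C8.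

A card of this reaction's class is counted over 48 reactions that we have computed ourselves, each with a path that joins its two ends; each is, as drawn, a [3,3]-sigmatropic rearrangement of an allylic cyanate or thiocyanate to an isocyanate or isothiocyanate; all of them are computed here along the path that forms the new stereogenic double bond in the (Z) form, and start from an allyl cyanate or allyl thiocyanate. A barrier counts from the minimum at the reactant end of the path; all energies are electronic, at ωB97M-V/def2-TZVP//B3LYP-D3(BJ)/def2-SVP in the gas phase. Eight of ten barriers of the card lie between 14.2 kcal/mol and 19.8 kcal/mol; the median is 17.6 kcal/mol. As an estimate for a member left out, the median of the others has a mean absolute error of 2.0 kcal/mol; for 67% of the members it lies within two kcal/mol. This reaction's own estimate, made without it, is 17.6 kcal/mol. The barrier from the calculation itself is 16.4 kcal/mol. This barrier lies inside the span in which eight of ten of the card's barriers lie. The estimate came out 1.2 kcal/mol too high, a miss smaller than the card's mean error of 2.0 kcal/mol. At the saddle point, N3-C2: between 2.40 Å and 2.65 Å in eight of ten of the card's reactions, 2.56 Å by the card's estimate, 2.58 Å in the calculation; O1-C8: between 1.97 Å and 2.13 Å in eight of ten of the card's reactions, 2.04 Å by the card's estimate, 2.05 Å in the calculation. The saddle point is early, judged by how far the bond changes have come.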